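The reactant `C[C:4](C)=[CH:1][CH2:9][O:3][S@:8](=O)c1cccc(F)c1` carries two methyl groups on C4, one hydrogen on C1 and two hydrogens on C9, while O3 links C9 to S8. Beside O3, S8 bears a second oxygen, drawn double, and an aromatic ring with fluorine meta to the sulfur, and S8 is drawn as a stereocentre. The product is `C[C:4](C)([CH:1]=[CH2:9])[S:8](=O)(c1cccc(F)c1)=[O:3]`. The step drawn here, read from left to right, is a [2,3] rearrangement of an allyl sulfinate to an allyl sulfone. C4 and C1 are the two ends of the carbon-carbon double bond of the reactant, and C9 closes the three-carbon chain as the carbon that bears oxygen. The C4-S8 bond forms, joining the sulfur to the alkene carbon with the methyl groups, and the C9-O3 bond breaks. C4-C1 drops to a single bond and C1-C9 rises to a double bond, with C9 as the methylene end of the alkene in the product. O3-S8 rises to a double bond, so S8 in the product holds two doubly bonded oxygens, the aromatic ring and C4, and with two such oxygens it is no stereocentre as drawn. C4 in the product is bonded to two methyl carbons, C1 and S8, and bears no hydrogen. At the saddle point the reacting atoms C4, C1, C9, O3 and S8 form a ring of five atoms. The geometries are those optimised in the gas phase, and a solvent model enters by single-point energies on them; a barrier is counted from the reactant at its lowest located minimum; one level serves throughout, B3LYP-D3(BJ)/def2-SVP, and the energies are electronic. From the gas phase to a conductor-like polarizable continuum model of toluene this step's barrier goes from 35.7 kcal/mol to 33.2 kcal/mol; the shift with the change of medium is -2.5 kcal/mol. Looking at all 98 counted steps of this class, the barrier shifts by a median of -1.7 kcal/mol, in eight of ten steps by -2.4 kcal/mol to -1.4 kcal/mol; this step is one of the counted; it lies below that span. Turning to a further step of this class, the barrier in the conductor-like model of toluene is estimated as the one in the gas phase less 1.7 kcal/mol; the margin that goes with the estimate is 0.7 kcal/mol, the span's greatest distance from the median; the margin is as wide as the shift scatters in the class and says nothing of a model's accuracy. Carried out on this step, the rule gives 35.7 kcal/mol less 1.7 kcal/mol, that is 34.0 kcal/mol, and the calculation in the conductor-like model of toluene has 33.2 kcal/mol, a distance of 0.8 kcal/mol, outside the margin; had nothing been taken off, 2.5 kcal/mol would lie between the two.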